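`C[C:6]1=[C:8](c2cccc(F)c2)[C@@H:4]2CC[C@H:1]1[C:9]2=[O:2]`

Notes to self, reading the reactant from the drawing. The methyl group sits on C6 and the fluorophenyl ring, its fluorine meta to the attachment point, sits on C8; these two carbons share the ring double bond. C1 is the bridgehead next to C6 and C4 is the bridgehead next to C8, each with one hydrogen. The two bridgeheads are linked three ways: through C6 and C8, through a chain of two methylene groups, and through the carbonyl carbon C9, which bears O2. Counting around, C1, C6, C8, C4 and the two methylene carbons make a six-membered ring, and C9 spans it as a one-atom bridge.

The reaction as drawn: `C[C:6]1=[C:8](c2cccc(F)c2)[C@@H:4]2CC[C@H:1]1[C:9]2=[O:2]>>C[C:6]1=[CH:1]CC[CH:4]=[C:8]1c1cccc(F)c1.[C-:9]#[O+:2]`.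

One molecule goes in and two come out. The six-membered ring remains on the right of the arrow, and carbon monoxide stands apart from it. Now set the two sides against each other. C9 leaves with O2, so both of its ring bonds go: C4-C9 breaks and C1-C9 breaks. Nothing new joins up anywhere, so two bonds break and every other change is one of bond order. C8-C6 drops to a single bond, while C4-C8 rises to a double bond and C6-C1 rises to a double bond. The one ring double bond of the reactant is thus replaced by two double bonds, one on each side of C8-C6. C9-O2 rises to a triple bond in the free carbon monoxide. The methyl group stays on C6, the fluorophenyl ring stays on C8, and the two methylene groups stay as they were.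

No structure was relaxed in a solvent: each number there rests on single points at the gas-phase geometries and is set against the gas phase; energies are electronic, at B3LYP-D3(BJ)/def2-SVP, the barrier counted from the minimum at the reactant end of the path; 0.5 kcal/mol or less counts as about the same. The calculation finds a barrier of 36.1 kcal/mol in the gas phase. With the conductor-like model, acetonitrile raises the barrier by 2.1 kcal/mol; toluene raises it by 1.1 kcal/mol. With SMD, acetonitrile raises the barrier by 3.2 kcal/mol; toluene raises it by 2.4 kcal/mol. For toluene SMD leaves the barrier 1.3 kcal/mol above the conductor-like model's, the larger of the two gaps between the models. Charges are IAO charges. The labelled atoms, as drawn, are the bridgeheads C1 and C4, the ring alkene carbons C6 and C8, the carbonyl carbon C9 and its oxygen O2; at them C4-C9 and C1-C9 break, C4-C8 and C6-C1 rise to double bonds, C8-C6 drops to a single bond and C9-O2 rises to a triple bond. The labelled atoms bear 0.44 e less charge, whatever its sign, at the transition state than at the reactant end of the path. Of every 100 steps computed alike whose labelled atoms bear over 0.10 e less charge, signs aside, at the transition state, acetonitrile in the conductor-like model lowers the barrier in 31, leaves it about the same in 36 and raises it in 33: this step is one of the 33 with the higher barrier; in SMD acetonitrile raises this step's barrier.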